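How can one saddle point have several barriers, and what do I say when somebody asks how high this one is?

Let us begin with the bonds, which carry their labels in the reaction as drawn: `CCC[C:7]1=[CH:5][CH2:9][S:6](=O)(=O)[C:3]1(C)C>>CCC[C:7]([CH:5]=[CH2:9])=[C:3](C)C.O=[S:6]=O`. C9-S6 breaks and C3-S6 breaks. C9-C5 rises to a double bond, C7-C3 rises to a double bond, and C5-C7 drops to a single bond. The five-membered ring of the reactant opens and sulfur dioxide leaves. As drawn, from left to right, this step is a cheletropic loss of sulfur dioxide from a 3-sulfolene to a diene.

Now your question, in parts. How high does the saddle point stand above the reactant? What becomes of that height as we go from one kind of energy to the next? And what becomes of it at other levels, on the same geometries? Read each number below whole, with the words that stand around it.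

We need one convention to start from: energies are given in electronic energy at ωB97M-V/def2-TZVP//B3LYP-D3(BJ)/def2-SVP in the gas phase and a barrier is counted from the reactant at its lowest located minimum, unless something else is named. The bare electronic energy comes first, and for it the calculation gives a 37.0 kcal/mol barrier in electronic energy above the reactant at its lowest located minimum at ωB97M-V/def2-TZVP//B3LYP-D3(BJ)/def2-SVP in the gas phase. Bringing in zero-point energy, we arrive at a 34.6 kcal/mol barrier in electronic energy with zero-point energy above the reactant at its lowest located minimum at ωB97M-V/def2-TZVP//B3LYP-D3(BJ)/def2-SVP in the gas phase. Enthalpy is the next kind, with a 35.2 kcal/mol barrier in enthalpy above the reactant at its lowest located minimum at ωB97M-V/def2-TZVP//B3LYP-D3(BJ)/def2-SVP in the gas phase.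

The free energy of activation is the difference in free energy between the transition state and the reactant, the quantity on which a rate constant depends. For this step we find a 33.7 kcal/mol barrier in free energy (harmonic, 1 atm) above the reactant at its lowest located minimum at ωB97M-V/def2-TZVP//B3LYP-D3(BJ)/def2-SVP in the gas phase. Treating the low modes differently, we have a 33.7 kcal/mol barrier in free energy (low modes after Grimme, 1 atm) above the reactant at its lowest located minimum at ωB97M-V/def2-TZVP//B3LYP-D3(BJ)/def2-SVP in the gas phase. A change of standard state gives a 33.7 kcal/mol barrier in free energy (harmonic, 1 M) above the reactant at its lowest located minimum at ωB97M-V/def2-TZVP//B3LYP-D3(BJ)/def2-SVP in the gas phase. With both changes in place, the step has a 33.7 kcal/mol barrier in free energy (low modes after Grimme, 1 M) above the reactant at its lowest located minimum at ωB97M-V/def2-TZVP//B3LYP-D3(BJ)/def2-SVP in the gas phase.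

The level that supplied the geometries offers the same comparison as shifts. At B3LYP-D3(BJ)/def2-SVP in the gas phase, electronic energy with zero-point energy in place of electronic energy lowers the barrier, counted from the reactant at its lowest located minimum, by 2.4 kcal/mol. At B3LYP-D3(BJ)/def2-SVP in the gas phase, enthalpy in place of electronic energy lowers the barrier, counted from the reactant at its lowest located minimum, by 1.8 kcal/mol. At B3LYP-D3(BJ)/def2-SVP in the gas phase, free energy (harmonic, 1 atm) in place of electronic energy lowers the barrier, counted from the reactant at its lowest located minimum, by 3.3 kcal/mol.

Next, keep the structures and change the level: level after level on the same structures (the saddle point and the minima on both sides, from B3LYP-D3(BJ)/def2-SVP), the barrier in electronic energy above the reactant at its lowest located minimum in the gas phase reads 23.0 kcal/mol at B3LYP-D3(BJ)/def2-SVP, 34.7 kcal/mol at M06-2X/def2-TZVP, 34.9 kcal/mol at PBE0-D3(BJ)/def2-TZVP, 36.8 kcal/mol at ωB97X-D/def2-TZVP and 37.0 kcal/mol at ωB97M-V/def2-TZVP. Let us take the shifts one at a time. To begin, set against B3LYP-D3(BJ)/def2-SVP, M06-2X/def2-TZVP//B3LYP-D3(BJ)/def2-SVP raises the barrier, counted from the reactant at its lowest located minimum, by 11.7 kcal/mol; both barriers are in electronic energy in the gas phase. Then, set against B3LYP-D3(BJ)/def2-SVP, PBE0-D3(BJ)/def2-TZVP//B3LYP-D3(BJ)/def2-SVP raises the barrier, counted from the reactant at its lowest located minimum, by 11.9 kcal/mol; both barriers are in electronic energy in the gas phase. Finally, set against B3LYP-D3(BJ)/def2-SVP, ωB97X-D/def2-TZVP//B3LYP-D3(BJ)/def2-SVP raises the barrier, counted from the reactant at its lowest located minimum, by 13.8 kcal/mol; both barriers are in electronic energy in the gas phase.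

Where does the step lead? The path ends with a reaction energy of 1.7 kcal/mol in electronic energy between the minima at the two ends of the path at B3LYP-D3(BJ)/def2-SVP in the gas phase. It also ends with a reaction energy of 15.7 kcal/mol in electronic energy between the minima at the two ends of the path at ωB97M-V/def2-TZVP//B3LYP-D3(BJ)/def2-SVP in the gas phase.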